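`C=[C:1]([CH:5]=[O:2])[NH:6]C`

Bonds to sort out here: N6-C5, C1-O2, N6-C1 and C5-O2, in `C=[C:1]([CH:5]=[O:2])[NH:6]C>>C=[C:1]1[O:2][CH:5]1[NH:6]C`. In this step, as in every member of its class, a carbon-nitrogen bond forms, a carbon-oxygen bond forms, a carbon-nitrogen bond breaks and a carbon-oxygen double bond becomes a single bond; the members are steps that start from one molecule, all from two public data sets and recomputed here. Membership goes by the changing bonds and by which of them share an atom, not by what else the molecule bears; the largest member has 9 non-hydrogen atoms.

Now the step itself. The reactant is one open-chain molecule with three groups on carbon C1: a methylene end joined by a double bond, the aldehyde group, whose carbon C5 bears one hydrogen and is double-bonded to O2, and the amine nitrogen N6, which bears one hydrogen and a methyl group. C1 and C5 are joined by a single bond. Nothing links O2 to C1 in the reactant, and N6 has no bond to C5. N6-C1 breaks. N6-C5 forms, so the nitrogen ends up on the neighbouring carbon. C1-O2 forms. C5-O2 drops to a single bond. The reacting atoms C1, C5, O2 and N6 make a ring of four atoms at the saddle point. What is new in the product is a ring of three atoms, C1, O2 and C5, with the oxygen bridging the two carbons. In it C1 bears the methylene end by a double bond, and C5 bears one hydrogen and the nitrogen, which has its hydrogen and methyl group.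

Measured from the minimum at the reactant end of the path, the two barriers share one level, B3LYP-D3(BJ)/def2-SVP in the gas phase, which also gave geometries and harmonic frequencies; in this class one molecule passes through the saddle point. The zero-point energy is the vibrational energy left at absolute zero; the saddle point's share less the starting point's is added to the electronic barrier. In electronic energy the barrier is 92.4 kcal/mol, with zero-point energy 89.1 kcal/mol: this step's correction comes to -3.3 kcal/mol. Over 104 counted steps of the class: a median correction of -1.8 kcal/mol, -3.2 kcal/mol to -0.8 kcal/mol for four in five; this step's correction lies under that range. With only the electronic barrier of a further step in hand: take off 1.8 kcal/mol, keep 1.4 kcal/mol as margin; at least four of five counted steps lay inside. Tried on this step: 92.4 kcal/mol with 1.8 kcal/mol taken off comes to 90.6 kcal/mol; the calculation gives 89.1 kcal/mol: 1.5 kcal/mol off, outside the margin.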